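Notes to self, starting from the drawing and the groups on and next to the reacting atoms: `O=[C:2]1[CH2:7][CH:8]=[C:5](c2ccc(Cl)cc2)[CH2:1][O:6]1>>O=[C:2]=[O:6].Clc1ccc([C:5]([CH:8]=[CH2:7])=[CH2:1])cc1`. The step drawn here, read from left to right, is a retro-hetero-Diels-Alder loss of carbon dioxide from a 3,6-dihydro-2-pyranone to a diene.

The reactant is a six-membered cyclic ester, with five ring carbons and one ring oxygen. C2 is the ester carbon: it carries the carbonyl oxygen and is bonded to the ring oxygen O6 and to the methylene carbon C7. O6 links on to C1, a second methylene. C1 is attached to C5, and C5 bears a para-chlorophenyl group. C5 is double-bonded to C8, which holds one hydrogen and is attached to C7. The product side has two molecules. One is carbon dioxide, made of C2, O6 and the carbonyl oxygen, with C2 in the middle. The other is the diene, a chain running C7, C8, C5, C1, with methylene ends at C7 and C1. Neither product holds a bond between atoms that were unbonded in the reactant. Two bonds are gone: C7-C2 breaks and C1-O6 breaks. C7-C8 rises to a double bond, C5-C1 rises to a double bond, and O6-C2 rises to a double bond. C8-C5 drops to a single bond.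

The energies are electronic, in the gas phase; both levels are run on one set of geometries, from B3LYP-D3(BJ)/def2-SVP; reaction energies are differences between the separate, relaxed molecules of the two sides. For this step the calculation gives a reaction energy of 3.2 kcal/mol at B3LYP-D3(BJ)/def2-SVP and of -3.3 kcal/mol at B3LYP-D3(BJ)/def2-TZVP; that is a shift of -6.5 kcal/mol; the two levels give the reaction energy opposite signs. Over 492 counted steps of this class, the median shift is -6.4 kcal/mol, with eight of ten between -7.1 kcal/mol and -5.9 kcal/mol; this step is among those counted and lies inside that span. For a further step of this class, take 6.4 kcal/mol off its reaction energy at B3LYP-D3(BJ)/def2-SVP to estimate the one at B3LYP-D3(BJ)/def2-TZVP, give or take 0.7 kcal/mol, as far as that span reaches from the median; that margin is on the change of level alone. Worked on this step, 3.2 kcal/mol less 6.4 kcal/mol makes -3.2 kcal/mol; the calculation at B3LYP-D3(BJ)/def2-TZVP has -3.3 kcal/mol, 0.1 kcal/mol away, inside the margin.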